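`C[C:2](=[O:5])[O:3][CH2:1][CH2:9]c1cccc(C#N)c1>>C[C:2]([OH:5])=[O:3].N#Cc1cccc([CH:9]=[CH2:1])c1`

`C[C:2](=[O:5])[O:3][CH2:1][CH2:9]c1ncco1>>C[C:2]([OH:5])=[O:3].c1coc([CH:9]=[CH2:1])n1`

As drawn, from left to right, either reaction is an ester pyrolysis (syn elimination of an acid from a carboxylic or carbonic ester).

Start with what stays fixed: the 3-cyanophenyl member and the oxazol-2-yl member are both acetate esters of a two-carbon chain, with the same labels on the reacting atoms. The acyl carbon C2 carries the carbonyl oxygen O5 and the ester oxygen O3; O3 is bonded to the methylene carbon C1; C1 is bonded to C9, which carries H9. One bond forms, H9-O5, and two break, H9-C9 and C1-O3. In the drawn products C9-C1 rises to a double bond, O3-C2 rises to a double bond and C2-O5 drops to a single bond.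

The one group that is changed sits directly on C9, an atom that loses a bond, and one atom away from C1. In the 3-cyanophenyl member it is a benzene ring joined to C9, with the cyano group meta to that link. In the oxazol-2-yl member it is a five-membered ring holding one oxygen and one nitrogen, joined to C9 through the ring carbon between those two atoms. Each reaction gives acetic acid, plus a vinyl group, made of C9 and C1, on that member's ring.

All barriers here come from one level, B3LYP-D3(BJ)/def2-SVP, in the gas phase; no lower barrier is named where the two lie within 1.0 kcal/mol; the zero of both barriers is the reactant at its lowest located minimum; both kinds of energy rest on the geometries computed at B3LYP-D3(BJ)/def2-SVP, and the harmonic frequencies are computed there too; the free energies are for 298.15 K, each molecule taken as an ideal gas at 1 atm.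

In electronic energy, the 3-cyanophenyl member has a barrier of 45.2 kcal/mol and the oxazol-2-yl member one of 42.9 kcal/mol; the oxazol-2-yl member's is the lower by 2.3 kcal/mol.

In free energy the barrier is 40.2 kcal/mol for the 3-cyanophenyl member and 38.9 kcal/mol for the oxazol-2-yl member; the oxazol-2-yl member's is the lower by 1.3 kcal/mol.

The 3-cyanophenyl member's barrier moves by -5.0 kcal/mol from electronic energy to free energy, the oxazol-2-yl member's by -4.0 kcal/mol; the gap between the two, counted as the oxazol-2-yl member's barrier less the 3-cyanophenyl member's, changes from -2.3 kcal/mol to -1.3 kcal/mol, by 1.0 kcal/mol.

Across 157 counted pairs of 169 reactions in this class, 4.9 kcal/mol is the median size of a barrier's move and 0.4 kcal/mol that of a gap's; eight of ten gaps move by 1.1 kcal/mol or less; where the gap is called in electronic energy, in 105 pairs, the order holds in free energy in 98, turns in none and is too close to call in 7; this pair is one of those counted.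

Should a further pair of this class come up, the estimate of the gap in free energy is the gap in electronic energy, to within 1.1 kcal/mol in eight cases of ten; a barrier by itself moves by 4.9 kcal/mol in the median, at least twice as far as a gap (0.4 kcal/mol); none of these numbers says how accurate the harmonic treatment is.

Here the gap moves by 1.0 kcal/mol, which is within the allowance of 1.1 kcal/mol; the order of the two holds, with the oxazol-2-yl member the lower in electronic energy as in free energy.

How often such an estimate holds was counted on some computed cases of the class; for further cases it may hold less often.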